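Trust nothing but the drawing to begin with: `[CH3:4][OH:1].CC(C)[N:6]=[C:9](C)C>>[CH2:4]=[O:1].CC(C)[NH:6][CH:9](C)C`. C4 carries O1 and three hydrogens, H4 among them, and O1 carries H1. On the other partner, C9 bears two methyl groups, N6 bears an isopropyl group, and a double bond joins the two atoms. As drawn, from left to right, this step is an uncatalysed transfer of two hydrogens from an alcohol to an imine. Two bonds form, H4-C9 and H1-N6. Two break, H4-C4 and O1-H1. In the drawing C4-O1 rises to a double bond and C9-N6 drops to a single bond.

The forecaster expected H1 to move to N6 ahead of H4 leaving C4. It reasoned that nitrogen was basic and that the hydroxyl hydrogen was the mobile one. It pictured the two transfers as coupled within a single passage over one saddle. The forecaster judged the carbon-hydrogen bond at C4 strong and formaldehyde a high-energy carbonyl. It thought C9 a weak electrophile with its two methyl groups. It concluded that the step should run uphill and that the transition state should sit late. The forecaster guessed a figure for the barrier on the strength of these points.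

Each of those claims needs testing, and the ground rules come first. The level is B3LYP-D3(BJ)/def2-SVP in the gas phase and the energies are given in electronic energy, unless something else is named; a barrier is counted from the complex of the two partners. By bond order is meant the Wiberg bond order in the IAO basis.

Where, on the climb, do H1 and H4 stand? 23% into the stretch of the path in which the bonds change, the electronic energy at B3LYP-D3(BJ)/def2-SVP in the gas phase stands at 25.4 kcal/mol above the complex of the two partners; H4-C9 is 1.77 Å long (bond order 0.10), H1-N6 is 1.32 Å long (0.38), H4-C4 is 1.14 Å long (0.84), O1-H1 is 1.17 Å long (0.51).

Where on that stretch does the saddle stand, with H4 shared between C4 and C9? The transition state lies at 41% of the stretch of the path in which the bonds change. On its position, the blind forecast that the transition state would be late does not hold: the four forming and breaking bonds have made 54% of their change in bond order at the transition state, on average: by that measure (under 40% early, over 60% late) it is central; where it lies on the way, in per cent of the stretch, is another measure. At the saddle itself, how does O1-H1 compare with H4-C4? O1-H1 is further along than H4-C4 at the transition state.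

How high is that saddle? The calculation gives a barrier in electronic energy above the complex of the two partners at ωB97M-V/def2-TZVP//B3LYP-D3(BJ)/def2-SVP in the gas phase that comes to 38.8 kcal/mol. Beside it stands a barrier in electronic energy above the complex of the two partners at B3LYP-D3(BJ)/def2-SVP in the gas phase that comes to 32.9 kcal/mol. The blind forecast of 39.0 kcal/mol for the barrier in electronic energy above the complex of the two partners at B3LYP-D3(BJ)/def2-SVP in the gas phase came out 6.1 kcal/mol too high.

Does H1 settle on N6 ahead of H4 quitting C4? The blind forecast that H1-N6 would change before H4-C4 along the path holds: along the path H1-N6 changes before H4-C4. And what of O1-H1 against H4-C4? Along the path O1-H1 changes before H4-C4. How far apart on the stretch do the changes at N6 and C4 lie? H1-N6 is half changed at 29% of the stretch of the path in which the bonds change, and H4-C4 is half changed at 48% of that stretch. As to the shape of the path, the blind forecast that the path would run in one stage holds: along the path the bonds change in one stage.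

Past the saddle, what remains of H4-C4 and O1-H1? 73% into the stretch of the path in which the bonds change, the electronic energy at B3LYP-D3(BJ)/def2-SVP in the gas phase stands at 20.1 kcal/mol above the complex of the two partners; H4-C9 is 1.14 Å long (bond order 0.78), H1-N6 is 1.02 Å long (0.85), H4-C4 is 1.71 Å long (0.13), O1-H1 is 1.82 Å long (0.05).

The point at 73% of that stretch is not the path's end: its energy stands 10.1 kcal/mol above the minimum at the product end of the path. The step as a whole carries a reaction energy in electronic energy between the minima at the two ends of the path at B3LYP-D3(BJ)/def2-SVP in the gas phase that comes to 10.0 kcal/mol.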